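Notes to self on `N[CH:5](N)[NH2:6].[H]/[N:3]=[N:4]/[H]>>N[C:5](N)=[NH:6].[NH2:4][NH2:3]`. Start from the drawing. In `N[CH:5](N)[NH2:6]` the carbon C5 carries three amino groups and one hydrogen, H5. One of those amino nitrogens is N6, and it holds H6. The partner `[H]/[N:3]=[N:4]/[H]` is just N3 and N4 joined by a double bond, each with one hydrogen of its own. The products are `N=C(N)N` and `NN`.

Bookkeeping of the bonds. C5-H5 breaks and N3-H5 forms, which moves H5 from carbon to nitrogen. N6-H6 breaks and H6-N4 forms, which moves H6 from nitrogen to nitrogen. C5-N6 rises to a double bond, and N3-N4 drops to a single bond. The reacting atoms H5, N3, N4, H6, N6 and C5 close a ring of six atoms at the transition state.

What would one say from the structures alone? The forecaster reasoned that both hydrogens would cross in a single event, since making the new double bond and both new bonds to nitrogen at once would avoid any charged or radical intermediate. The forecaster thought that a hydrogen passing between two nitrogens should be intrinsically cheap, so it expected H6-N4 to change before C5-H5. The forecaster judged that the reaction should release energy, so the saddle point should not come late. It reasoned that the bond from carbon to hydrogen would still need to be substantially broken there, and it guessed a central transition state. For the height, the forecaster argued that three amino groups should weaken that bond and should stabilise the emerging product, so it expected a climb below that of the same dehydrogenation applied to an ordinary hydrocarbon.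

Conventions, so I do not mix things up later: bond orders are Wiberg bond orders in the IAO basis, and barriers are counted from the complex of the two partners; unless something else is named they are given in electronic energy, in the gas phase, at B3LYP-D3(BJ)/def2-SVP.

Now walk the path. At the reactant end, look at how the two hydrogens stand between their old and new partners: at 1% of the stretch of the path in which the bonds change the electronic energy at B3LYP-D3(BJ)/def2-SVP in the gas phase is 16.6 kcal/mol above the complex of the two partners, with N3-H5 at 1.91 Å (bond order 0.06), H6-N4 at 2.07 Å (0.05), C5-H5 at 1.11 Å (0.87), N6-H6 at 1.02 Å (0.89). Next thing to locate is the top. As for its place, the transition state lies at 53% of the stretch of the path in which the bonds change. On the position: the blind forecast that the transition state would be central holds: judged by how far the bond changes have come, the transition state is central. How do the four bonds compare at that point? The calculation says that at the transition state, C5-H5 is further along than H6-N4, and that at the transition state, N6-H6 is less advanced than N3-H5. On the sequence along the path: the blind forecast that H6-N4 would change before C5-H5 along the path has the numbers leaning against it: they put C5-H5 ahead, though not by enough on every measure for a firm call. On the shape of the path: the forecast that the path would run in one stage holds: along the path the bonds change in one stage.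

Past the top, check the same four distances again on the product side: at 75% of the stretch of the path in which the bonds change the electronic energy at B3LYP-D3(BJ)/def2-SVP in the gas phase is 4.0 kcal/mol above the complex of the two partners, with N3-H5 at 1.02 Å (bond order 0.88), H6-N4 at 1.04 Å (0.79), C5-H5 at 1.83 Å (0.05), N6-H6 at 1.63 Å (0.14).

Finally the height. The calculation gives a 33.4 kcal/mol barrier in electronic energy above the complex of the two partners at B3LYP-D3(BJ)/def2-SVP in the gas phase. With the second functional on the same geometry it gives a 43.8 kcal/mol barrier in electronic energy above the complex of the two partners at ωB97M-V/def2-TZVP//B3LYP-D3(BJ)/def2-SVP in the gas phase. On the height: the blind forecast of 22.0 kcal/mol for the barrier in electronic energy above the complex of the two partners at B3LYP-D3(BJ)/def2-SVP in the gas phase was 11.4 kcal/mol too low.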